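At the reactant end of the path stand two molecules: an organic azide, `[N-]=[N+]=Nc1ccccc1Cl`, and an alkene that carries an ester group, `C=CC(=O)OC`. The change between them is drawn as `Clc1ccccc1[N:4]=[N+:1]=[N-:6].COC(=O)[CH:7]=[CH2:9]>>COC(=O)[C@H:7]1[N:4](c2ccccc2Cl)[N:1]=[N:6][CH2:9]1`. The step drawn here, read from left to right, is a 1,3-dipolar cycloaddition of an azide to an alkene.

In the labelled drawing the azide is a chain of three nitrogen atoms. N4 is bonded to a benzene ring, and that ring carries chlorine on the carbon next to the one bonded to N4. N1 is the central atom of the chain and bears a formal positive charge; N6 is the terminal atom and bears a formal negative charge. In the alkene, C7 bears the methyl ester group and one hydrogen, and C9 is the methylene end of the double bond C7-C9.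

Reading across the arrow, two bonds form: N4-C7 and N6-C9. Each end of the azide chain is joined to one alkene carbon, so a ring of five atoms closes in the drawn product, made up of N4, N1, N6, C9 and C7. C7-C9 drops to a single bond, and N4-N1 drops to a single bond as well.

The structures leave three matters open: where the transition state lies on the path, how high it stands, and how far the bond changes have come when it is reached. What follows is electronic energy at B3LYP-D3(BJ)/def2-SVP in the gas phase, with each barrier counted from the complex of the two partners, wherever nothing else is named. Throughout, the bond orders are of Wiberg's kind, in the IAO basis. The path has a single stage.

Where does the transition state lie? 46% of the stretch of the path in which the bonds change lies before the transition state. Attention goes to N4-C7 and N6-C9, and in the calculation once 46% of the stretch of the path in which the bonds change lies behind, the electronic energy at B3LYP-D3(BJ)/def2-SVP in the gas phase has come to 17.0 kcal/mol above the complex of the two partners; N4-C7 measures 2.18 Å (bond order 0.30), N6-C9 measures 1.98 Å (0.47). The reacting atoms form a ring of five atoms in this structure. The optimised transition state is s-cis, with the oxygen of the carbonyl group on the same side of its bond to C7 as the double bond C7-C9.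

How high is the barrier? The calculation gives a barrier of 17.0 kcal/mol above the complex of the two partners, in electronic energy at B3LYP-D3(BJ)/def2-SVP in the gas phase. Beside it stands a barrier of 21.3 kcal/mol above the complex of the two partners, in electronic energy at ωB97M-V/def2-TZVP//B3LYP-D3(BJ)/def2-SVP in the gas phase.

How far have the bond changes come at the transition state? Judged by how far the bond changes have come at the transition state, 39% on average (under 40% early, over 60% late), the transition state is early; the per cent of the stretch says where it lies on the way, which is another measure.

The next point to read concerns N4-C7 and N6-C9 once more. Once 74% of the stretch of the path in which the bonds change lies behind, the electronic energy at B3LYP-D3(BJ)/def2-SVP in the gas phase has come to 7.8 kcal/mol above the complex of the two partners; N4-C7 measures 1.93 Å (bond order 0.60), N6-C9 measures 1.63 Å (0.85). From the point at 74% of that stretch the energy has 23.2 kcal/mol yet to fall to the minimum at the product end of the path. The computed step has a reaction energy of -15.4 kcal/mol between the minima at the two ends of the path, in electronic energy at B3LYP-D3(BJ)/def2-SVP in the gas phase.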